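`O=[C:6]=[CH:4]Cl.Fc1ccc([CH:3]=[O:8])cc1>>O=[C:6]1[C@@H:4](Cl)[C@@H:3](c2ccc(F)cc2)[O:8]1`

`O=[C:6]=[CH:4]Cl.FC(F)(F)c1ccc([CH:3]=[O:8])cc1>>O=[C:6]1[C@H:4](Cl)[C@H:3](c2ccc(C(F)(F)F)cc2)[O:8]1`

Taken from left to right as drawn, each of the two reactions is a [2+2] cycloaddition of a ketene with a carbonyl compound to a beta-lactone.

The ketene on the left-hand side is the same in the 4-fluorophenyl member and the 4-(trifluoromethyl)phenyl member: a chloroketene whose C4 carries the chlorine atom and one hydrogen, and whose C6 is double-bonded both to C4 and to its own oxygen. Each member also has on its left-hand side an aromatic aldehyde, with C3 as its carbonyl carbon and O8 as its carbonyl oxygen. The right-hand side of each member holds one molecule, a beta-lactone, with a ring of four members. The atoms of that ring are C6, C4, C3 and O8, in this sequence around it. The right-hand side has two bonds that the left-hand side lacks, the same two in each member: C4-C3 forms between the ketene's chlorine-bearing carbon and the aldehyde carbon, and C6-O8 closes the ring. The double bonds are gone at two places: C4-C6 drops to a single bond, and C3-O8 drops to a single bond. The one group that is changed is the aryl group on C3, a 4-fluorophenyl group in one member and a 4-(trifluoromethyl)phenyl group in the other. This group stands on C3 on both sides of the reaction, and so on an atom whose bonds change. The part that differs lies further off, at the para position of the aryl ring: a fluorine atom in the one member, a trifluoromethyl group in the other.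

The reaction energies compared are electronic ones, for the gas phase; reaction energies are ranked with their signs, the more negative being the lower, and not ranked at 1.0 kcal/mol or less apart; the four numbers rest on the structures optimised at B3LYP-D3(BJ)/def2-SVP; both reaction energies are defined alike: the difference between the separate, relaxed molecules of the two sides, with the left-hand side subtracted.

The reaction energies at M06-2X/def2-TZVP are -31.9 kcal/mol (the 4-fluorophenyl member) and -32.9 kcal/mol (the 4-(trifluoromethyl)phenyl member); with a difference of 1.0 kcal/mol no lower member is named.

The 4-fluorophenyl member's reaction energy at ωB97M-V/def2-TZVP amounts to -33.6 kcal/mol, the 4-(trifluoromethyl)phenyl member's to -34.7 kcal/mol: a difference of 1.1 kcal/mol, and the 4-(trifluoromethyl)phenyl member lies lower.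

The difference, the 4-(trifluoromethyl)phenyl member's reaction energy less the 4-fluorophenyl member's, is what a formal exchange would cost or give: the 4-(trifluoromethyl)phenyl member's reaction forwards together with the 4-fluorophenyl member's backwards.

The shifts from M06-2X/def2-TZVP to ωB97M-V/def2-TZVP are -1.7 kcal/mol (the 4-fluorophenyl member) and -1.8 kcal/mol (the 4-(trifluoromethyl)phenyl member); the difference reads -1.0 kcal/mol at M06-2X/def2-TZVP and -1.1 kcal/mol at ωB97M-V/def2-TZVP and so changes by 0.1 kcal/mol.

For this class the count runs over 461 pairs, which draw on 357 reactions: the median shift of a reaction energy is 1.6 kcal/mol in size, the median change of a difference 0.3 kcal/mol; eight in ten differences change by 0.5 kcal/mol or less; 388 pairs can be ranked at M06-2X/def2-TZVP, and at ωB97M-V/def2-TZVP the ranking is unchanged in 384, reversed in none and lost, as too close, in 4; this pair was itself counted for the class.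

Looking ahead to the next pair of this class, the difference at M06-2X/def2-TZVP serves as the estimate at ωB97M-V/def2-TZVP, to within 0.5 kcal/mol eight times out of ten; the ranking is kept in 384 of 388 ranked pairs; a difference changes by 0.3 kcal/mol in the median, a reaction energy on its own shifts by 1.6 kcal/mol: at least twice as much; the accuracy of either level is not what these counts test.

In this pair the difference changes by 0.1 kcal/mol, within the rule's 0.5 kcal/mol; the call is too close at M06-2X/def2-TZVP; at ωB97M-V/def2-TZVP the lower reaction energy belongs to the 4-(trifluoromethyl)phenyl member.

How often such an estimate holds was counted on some computed cases of the class; for further cases it may hold less often.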